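Let us start with what the forecaster could see, and what not. It had the drawn structures, the list of bonds that change, and the level and medium of the question. It had no number from the calculation. You are in the same position for the next few minutes, so look at the reactant `N/[CH:3]=[CH:6]\[CH2:9][C:2](=[O:1])[C:7](=O)O` with me.

What sits where? C2 is a ketone carbon, bonded to its oxygen O1, to the carboxyl carbon C7 and to the methylene carbon C9. C9 is bonded to C6, and C6 is double-bonded to C3, which bears the amino group. On the product side you find `[O+:1]#[C-:2]` and `N[CH:3]([C:7](=O)O)[CH:6]=[CH2:9]`. So C7-C2 breaks, C9-C2 breaks, and C7-C3 forms. C3-C6 drops to a single bond, C9-C6 rises to a double bond, and C2-O1 rises to a triple bond. C2 leaves with O1, and the carboxyl group ends on the carbon that carries the amino group.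

How did the forecaster get from there to numbers? The forecaster pictured one motion in which C7, C2, C9, C6 and C3 would make up a cyclic array. The forecaster mistakenly thought that the amino group would make C3 the natural landing site for C7, though in an enamine the nucleophilic carbon is the far one, here C6. It reasoned that the neighbouring carbonyl groups would let C7 slip away from C2. Against this the forecaster argued that two carbon-carbon bonds are given up for one new bond, that the cyclic array should be costly, and that nothing would assist from outside; that was the basis of its guessed barrier. The forecaster judged that the lost bonds would be roughly repaid by the new one, so that the step should be close to thermoneutral. From this it inferred that the transition state should lie near the middle of the path. There it expected the forming bond to be still long, and it expected C9-C2 to be stretched but not yet gone.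

Now to the calculation, geometry to begin with. Where does the new bond stand at the saddle point? The optimised structure has C7-C3 measuring 1.89 Å at the transition state. On this length, the forecast of 2.25 Å for C7-C3 is 0.36 Å longer than the calculated value. Next to it comes the bond between the methylene carbon and the departing carbonyl carbon, and here you find C9-C2 measuring 2.04 Å. The forecast of 2.05 Å for C9-C2 is 0.01 Å longer than the calculated value and counts as a hit.

How far have the bonds come? A word on definitions is needed here: charges are IAO charges and bond orders are Wiberg bond orders in the IAO basis, at B3LYP-D3(BJ)/def2-SVP. By that yardstick, C7-C3 has made 55% of its change in bond order at the transition state, and C9-C2 has made 56% of its change in bond order. The remaining breaking bond is the one to the carboxyl carbon: C7-C2 has made 45% of its change in bond order. For the whole set, on average the three forming and breaking bonds stand at 52% of their change in bond order. As to where along the path the saddle point lies, the blind forecast that the transition state would be central holds: this is a central transition state.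

What is left is the height of the climb. For the energies, the level is ωB97M-V/def2-TZVP//B3LYP-D3(BJ)/def2-SVP in the gas phase and the energies are given in electronic energy, unless something else is named; a barrier is counted from the minimum at the reactant end of the path. Computed that way, the step has a barrier of 60.5 kcal/mol in electronic energy above the minimum at the reactant end of the path at ωB97M-V/def2-TZVP//B3LYP-D3(BJ)/def2-SVP in the gas phase. And the verdict for the energy is that the blind forecast of 45.0 kcal/mol for the barrier in electronic energy above the minimum at the reactant end of the path at ωB97M-V/def2-TZVP//B3LYP-D3(BJ)/def2-SVP in the gas phase lies 15.5 kcal/mol under the calculated value.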